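What does the barrier of this step come to in two kinds of calculation, and what do I allow for on a next step of its kind?

Take the structures as drawn, and look at the groups on the reacting atoms: `CC/[N:6]=[C:7](\C)[N:8](C)[C:4](=O)CC(=O)OC>>CC[N:6](/[C:7](C)=[N:8]/C)[C:4](=O)CC(=O)OC`. The step drawn here, read from left to right, is a 1,3-shift of an acyl group between the two nitrogens of an amidine.

Read the left side atom by atom. N8 carries a methyl group and the acyl carbon C4, and a single bond joins it to C7. C7 carries a methyl group of its own and a double bond to N6. N6 carries an ethyl group. C4 bears a carbonyl oxygen and a methylene carbon, and that methylene carbon is joined to a methyl ester group. The reactant is thus an open chain with two carbonyl groups, one at C4 and one in the ester, and neither side of the reaction carries a formal charge.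

Now the changes. The C4-N6 bond forms, and the C4-N8 bond is lost. The N8-C7 bond rises to a double bond, and the C7-N6 bond drops to a single bond. No hydrogen changes its place, and the methylene carbon and the ester group stay as they are on C4, as does the methyl group on C7.

What is new in the product is the bond from N6 to the acyl carbon: N6 now bears the ethyl group, C4 and C7, while N8 bears its methyl group and the double bond to C7.

Gas phase, electronic energies, barriers from the reactant at its lowest located minimum; the geometries come from B3LYP-D3(BJ)/def2-SVP. At B3LYP/def2-SVP this step's barrier is 26.3 kcal/mol, at B3LYP-D3(BJ)/def2-SVP 26.9 kcal/mol: a move by +0.6 kcal/mol. Its class, 51 steps computed alike, has a median of 0.0 kcal/mol for that change, with eight of ten from -0.8 kcal/mol to +0.8 kcal/mol: this step lies inside that span. Between B3LYP/def2-SVP and B3LYP-D3(BJ)/def2-SVP the class's median move is small, 0.0 kcal/mol: on a next step of this class computed alike it is the allowance that counts: 0.8 kcal/mol around the barrier at B3LYP/def2-SVP with the median added, as in eight of ten or more of these steps. On this step itself 26.3 kcal/mol with the median added gives 26.3 kcal/mol, 0.6 kcal/mol from the 26.9 kcal/mol at B3LYP-D3(BJ)/def2-SVP: within that allowance; without the median added the miss is 0.6 kcal/mol; this step is itself among the 51 steps counted.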